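`C/[N:4]=[CH:2]/[CH:8]=[C:7](/c1c(F)c(F)c(F)c(F)c1F)[O:1][C:6](C)=O>>C[N:4](/[CH:2]=[CH:8]\[C:7](c1c(F)c(F)c(F)c(F)c1F)=[O:1])[C:6](C)=O`

`C/[N:4]=[CH:2]/[CH:8]=[C:7](/c1cc(F)cc(F)c1)[O:1][C:6](C)=O>>C[N:4](/[CH:2]=[CH:8]\[C:7](c1cc(F)cc(F)c1)=[O:1])[C:6](C)=O`

Read from left to right, both reactions drawn here are of one class: each is a 1,5-shift of an acyl group from oxygen to nitrogen.

What stays the same in the pentafluorophenyl member and the 3,5-difluorophenyl member is the reacting chain. Each reactant is an open-chain molecule in which a methyl group sits on N4, N4 is double-bonded to C2, C2 is single-bonded to C8, C8 is double-bonded to C7, and C7 carries O1. O1 is an ester oxygen bonded to the acetyl carbon C6, which keeps its methyl group and its carbonyl oxygen throughout. In both reactions the new bond N4-C6 forms and the bond O1-C6 breaks. Along the chain, N4-C2 drops to a single bond, C2-C8 rises to a double bond, C8-C7 drops to a single bond, and C7-O1 rises to a double bond.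

The one group that differs is the fluorinated aryl ring on C7. In the pentafluorophenyl member, all five open ring positions carry fluorine. In the 3,5-difluorophenyl member, two fluorines stand on the ring, each separated by one ring carbon from the carbon bonded to C7, and the other three positions carry hydrogen. C7 gains and loses no bonded atom; it is the neighbour of O1, the atom that loses C6, and the ring stands on it, at the end of the chain opposite N4. Each product is an open-chain amide in which N4 bears the methyl group, the acetyl group and C2, and C7 is the carbonyl carbon of an aryl ketone.

The energies at both levels rest on the geometries optimised at B3LYP-D3(BJ)/def2-SVP; at 1.0 kcal/mol or less a gap counts as too close to call; both members' barriers are counted from the reactant at its lowest located minimum; the barriers are given in electronic energy, in the gas phase.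

The pentafluorophenyl member's barrier stands at 10.9 kcal/mol and the 3,5-difluorophenyl member's at 7.5 kcal/mol at B3LYP-D3(BJ)/def2-SVP; the gap is 3.4 kcal/mol, and the lower barrier is the 3,5-difluorophenyl member's.

At ωB97M-V/def2-TZVP, the pentafluorophenyl member has a barrier of 13.2 kcal/mol and the 3,5-difluorophenyl member one of 10.7 kcal/mol: the 3,5-difluorophenyl member has the lower barrier, by 2.5 kcal/mol.

Going from B3LYP-D3(BJ)/def2-SVP to ωB97M-V/def2-TZVP, the barrier of the pentafluorophenyl member moves by +2.3 kcal/mol, that of the 3,5-difluorophenyl member by +3.2 kcal/mol; taken as the 3,5-difluorophenyl member's barrier less the pentafluorophenyl member's, the gap is -3.4 kcal/mol at B3LYP-D3(BJ)/def2-SVP and -2.5 kcal/mol at ωB97M-V/def2-TZVP, a move of 0.9 kcal/mol.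

For the 171 pairs counted in this class, which 150 reactions make up, the sizes of the moves have these medians: 2.8 kcal/mol for a barrier, 0.5 kcal/mol for a gap; for eight of ten gaps the move is 1.2 kcal/mol or less; 104 of the pairs have a gap that is called at B3LYP-D3(BJ)/def2-SVP: at ωB97M-V/def2-TZVP the order is kept in 94 of these, turned round in none and too close to call in 10; the count takes in this pair too.

For a further pair of this class, the gap at ωB97M-V/def2-TZVP is usually found within 1.2 kcal/mol of the gap at B3LYP-D3(BJ)/def2-SVP; a single barrier is another matter: its median move, 2.8 kcal/mol, is at least twice the gap's, 0.5 kcal/mol; the 1.2 kcal/mol comes from the spread of the gaps' moves and says nothing of the error of either level.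

The gap of this pair moves by 0.9 kcal/mol, which lies within the 1.2 kcal/mol that covers eight cases of ten; the pair's order holds: the 3,5-difluorophenyl member has the lower barrier at B3LYP-D3(BJ)/def2-SVP and at ωB97M-V/def2-TZVP.

How often such an estimate holds was counted on some computed cases of the class; for further cases it may hold less often.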